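How close does a forecast made from the structures alone come to the barrier and the transition state of this step?

Let us begin with what the forecaster had in front of it. It could see the structures, the bonds that change, the level and the medium, and it could see no number of the calculation. The reaction as drawn is `C[C:4]#[N+:6][S-:8].CS[CH:1]=[CH2:2]>>CS[C@@H:1]1[S:8][N:6]=[C:4](C)[CH2:2]1`.

As drawn, from left to right, this step is a 1,3-dipolar cycloaddition of a nitrile sulfide to an alkene.

Partner A is `C[C:4]#[N+:6][S-:8]`, which bears C4, N6 and S8, and partner B is `[CH2:2]=[CH:1]SC`, which bears C1 and C2. Read the drawing atom by atom. In partner A, C4 carries a methyl group and a triple bond to N6, and N6 is joined to the terminal S8. In partner B, C1 carries the methylthio group and a double bond to the terminal C2. Two bonds must form, C4-C2 and S8-C1. C4-N6 is triple in partner A and double in the product, and C2-C1 is double in partner B and single in the product. The product `CS[C@H]1CC(C)=NS1` holds a five-membered ring.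

Now follow the forecaster's thinking. The forecaster reasoned that the methylthio group would make partner B electron rich at its terminal carbon C2. The forecaster expected C4 to be the electrophilic end of the dipole, and it expected C4 to reach for C2. From this, C4-C2 should be short already at the transition state. The forecaster pictured S8 as the softer end, and it reasoned that S8 would trail toward C1. It expected S8-C1 to be longer than C4-C2 because sulfur would keep long bonds as a large atom and because that end would lag. The forecaster thought the methylthio group should support positive character on C1, and that this should bring the barrier down. The forecaster reasoned that a high-energy dipole should add in a strongly exothermic step, and it concluded that the transition state should be early.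

Now open the calculation and begin with the geometry. Take the carbon-carbon contact. The optimised structure has C4-C2 at 2.17 Å at the transition state. The forecast of 2.20 Å for C4-C2 came out 0.03 Å too long, which counts as a hit.

Move across to the sulfur end, where the same structure has S8-C1 at 3.01 Å. The forecast of 2.65 Å for S8-C1 came out 0.36 Å too short.

For scale, the finished product has C4-C2 at 1.52 Å at the product end of the path and S8-C1 at 1.86 Å.

Distances alone leave open how much bonding is present, so we need one definition: by bond order is meant the Wiberg bond order in the IAO basis, by charge the IAO charge, at B3LYP-D3(BJ)/def2-SVP. The two forming bonds show a C4-C2 bond order of 0.31 at the transition state and an S8-C1 bond order of 0.19. Put against the whole path, C4-C2 stands at 32% of its change in bond order, and S8-C1 stands at 20% of its change in bond order. The two forming bonds have made 26% of their change in bond order on average. The two bonds drawn as multiple in the partners show a C4-N6 bond order of 2.19 and a C2-C1 bond order of 1.60. The blind forecast that the transition state would be early holds: this is an early transition state.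

The energy remains. What follows is electronic energy at ωB97M-V/def2-TZVP on geometries from B3LYP-D3(BJ)/def2-SVP in the gas phase wherever nothing else is named, with each barrier counted from the complex of the two partners. The step as a whole comes with a -42.9 kcal/mol reaction energy in electronic energy between the minima at the two ends of the path at ωB97M-V/def2-TZVP//B3LYP-D3(BJ)/def2-SVP in the gas phase. For the climb itself, keeping the structures of the saddle point and of the minima on both sides as B3LYP-D3(BJ)/def2-SVP gave them, the barrier in electronic energy above the complex of the two partners in the gas phase is 11.7 kcal/mol at B3LYP-D3(BJ)/def2-SVP, 11.9 kcal/mol at B3LYP-D3(BJ)/def2-TZVP, 15.3 kcal/mol at M06-2X/6-311+G(d,p), 15.5 kcal/mol at ωB97X-D/def2-SVP and 15.6 kcal/mol at ωB97M-V/def2-TZVP. The blind forecast of 11.0 kcal/mol for the barrier in electronic energy above the complex of the two partners at ωB97M-V/def2-TZVP//B3LYP-D3(BJ)/def2-SVP in the gas phase came out 4.6 kcal/mol too low.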